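In `CC(=O)c1ccc([C:6](=[O:4])[SiH3:9])cc1>>CC(=O)c1ccc([C:6][O:4][SiH3:9])cc1`, which bonds have to be made, which have to be broken, and what stands on each side of the arrow?

The step drawn here, read from left to right, is a 1,2-shift of silicon from carbon to oxygen in an acylsilane.

Start with the bonds themselves: Si9-O4 forms and Si9-C6 breaks. The new bond joins the silicon to the oxygen of the carbonyl group whose carbon carries that silicon on the left. C6-O4 drops to a single bond.

Now the molecules. The reactant is a benzene ring with two carbonyl groups on opposite ring positions. One is an acetyl group, a ketone with a methyl group on its carbonyl carbon. The other is the acylsilane group: C6 is bonded to a ring carbon, has O4 as its carbonyl oxygen, and carries Si9, a silicon with three hydrogens.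

The product is a neutral carbene with a silyloxy group on the carbene carbon. As drawn, C6 has two bonds, one to the ring and one to O4, and it carries no hydrogen and no formal charge. O4 now has two single bonds and links C6 to Si9. The three hydrogens and O4 are the four partners of Si9.

A reaction energy is the difference between the reactant and the product, each at its lowest located minimum; one set of geometries, optimised at B3LYP-D3(BJ)/def2-SVP, serves both levels; electronic energies in the gas phase are used throughout.

For this step the calculation gives a reaction energy of 31.4 kcal/mol at B3LYP/def2-SVP and of 33.1 kcal/mol at B3LYP-D3(BJ)/def2-SVP; that is a shift of +1.7 kcal/mol.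

For this class (105 counted steps), the shift has its median at +1.8 kcal/mol; +0.9 kcal/mol to +2.8 kcal/mol holds eight of ten; among those counted, this step lies inside that span.

For a further step of this class, add 1.8 kcal/mol to its reaction energy at B3LYP/def2-SVP to estimate the one at B3LYP-D3(BJ)/def2-SVP, allowing 1.0 kcal/mol (how far that span reaches from its median); that margin is on the change of level alone.

This step by the rule: 31.4 kcal/mol plus 1.8 kcal/mol comes to 33.2 kcal/mol; at B3LYP-D3(BJ)/def2-SVP the calculation gives 33.1 kcal/mol, a gap of 0.1 kcal/mol, inside the margin.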